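`C[N:9]1[CH:7]=[C:6](Cc2ccccc2)[C:4](=O)[C:1]1=[O:5]>>C/[N:9]=[CH:7]/[C:6](Cc1ccccc1)=[C:4]=O.[C-:1]#[O+:5]`

`CCO[C:6]1=[CH:7][N:9](C)[C:1](=[O:5])[C:4]1=O>>CCO[C:6](/[CH:7]=[N:9]/C)=[C:4]=O.[C-:1]#[O+:5]`

One class holds both reactions shown: taken from left to right as drawn, either one is a loss of carbon monoxide from a pyrrole-2,3-dione to an imidoylketene.

The single change between the two structures is the group on C6: the benzyl member carries a benzyl group there, the ethoxy member an ethoxy group. On the left-hand side of each reaction stands one molecule, a five-membered ring of N9, C7, C6, C4 and C1, with a methyl group on N9, a carbonyl oxygen on each of C1 and C4, and a double bond between C6 and C7. On the right-hand side stand two molecules: an open-chain imidoylketene, which holds N9, C7, C6 and C4, and carbon monoxide, which holds C1 and O5. The bond changes are the same in both members. Two bonds of the ring are gone, N9-C1 and C1-C4, and O5 is the one partner that remains to C1. N9-C7 rises to a double bond, as does C4-C6. C6-C7 drops to a single bond. C1-O5 rises to a triple bond. The changed group stands on C6 on both sides, and C6 is itself an atom whose bonds change, bonded to C4 and C7. In the benzyl member a methylene carbon is the atom bonded to C6, with the phenyl ring one atom further off; in the ethoxy member an oxygen atom is bonded to C6, with the ethyl group one atom further off.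

The reaction energies compared are electronic ones, for the gas phase; lower means more negative or less positive, and a lower member is named only where the two differ by more than 1.0 kcal/mol; one definition serves both members: right-hand side less left-hand side, taken between the separate, relaxed molecules of the two sides; reactants and products keep the structures optimised at B3LYP-D3(BJ)/def2-SVP, at whichever level their energy is computed.

The benzyl member has a reaction energy of 29.8 kcal/mol at M06-2X/def2-TZVP, the ethoxy member one of 34.7 kcal/mol: a difference of 4.9 kcal/mol, and the benzyl member lies lower.

At ωB97M-V/def2-TZVP, 30.3 kcal/mol is computed as the reaction energy of the benzyl member, 34.4 kcal/mol as that of the ethoxy member; the two differ by 4.1 kcal/mol, with the benzyl member the lower.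

The difference, the ethoxy member's reaction energy less the benzyl member's, is what a formal exchange would cost or give: the ethoxy member's reaction forwards together with the benzyl member's backwards.

The step from M06-2X/def2-TZVP to ωB97M-V/def2-TZVP changes the reaction energy of the benzyl member by +0.5 kcal/mol and that of the ethoxy member by -0.3 kcal/mol; the difference was +4.9 kcal/mol and becomes +4.1 kcal/mol: a change of 0.8 kcal/mol.

In this class, where 252 pairs of 158 reactions are counted, the median sizes are 0.3 kcal/mol for the shift of a reaction energy and 0.3 kcal/mol for the change of a difference; in eight pairs out of ten the change stays at 0.6 kcal/mol or less; a lower member can be named at M06-2X/def2-TZVP in 190 pairs: at ωB97M-V/def2-TZVP the same member is lower in 181, the other in none, and the call is too close in 9; the pairs counted for the class include this pair.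

Looking ahead to the next pair of this class, take the difference at ωB97M-V/def2-TZVP to be its value at M06-2X/def2-TZVP: within 0.6 kcal/mol of that value eight times out of ten; in 181 of the 190 ranked pairs the lower member stays the same; single reaction energies are shifted no more than differences in this class: 0.3 kcal/mol against 0.3 kcal/mol in the median; the 0.6 kcal/mol reflects how the differences scatter, not how accurate either level is.

For this pair the rule is off by 0.8 kcal/mol, a miss outside the 0.6 kcal/mol that covers eight pairs in ten; at M06-2X/def2-TZVP as at ωB97M-V/def2-TZVP, the lower reaction energy belongs to the benzyl member.

How often such an estimate holds was counted on some computed cases of the class; for further cases it may hold less often.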